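`C=CC[N:5]=[N+:1]=[N-:7].Fc1ccccc1[C:4]#[CH:6]`

Let us take our time with this one. There are two bonds to make, N5-C4 and N7-C6, in the reaction we now write on the board for the allyl member: `C=CC[N:5]=[N+:1]=[N-:7].Fc1ccccc1[C:4]#[CH:6]>>C=CC[n:5]1[n:1][n:7][cH:6][c:4]1-c1ccccc1F`. The molecule `C=CC[N:5]=[N+:1]=[N-:7]` brings a chain of three nitrogens, N5, N1 and N7, and `[CH:6]#[C:4]c1ccccc1F` brings the triple bond C4-C6. N5 binds C4, the carbon that carries the benzene ring, and N7 binds C6, the carbon that carries a hydrogen. The fluorine stands on the benzene ring, on the atom next to the one joined to C4.

Now we follow the atoms round the drawn product, `C=CC[n:5]1[n:1][n:7][cH:6][c:4]1-c1ccccc1F`. We go from N5 to N1, to N7, to C6, to C4 and back to N5, and that makes a ring of five atoms. No bond is drawn as breaking. N1-N7 and C4-C6 both stay, as bonds of the new ring. N5 keeps its group, and C4 keeps the benzene ring, so in the product these two stand on neighbouring ring atoms. At the transition state the reacting atoms form a ring of five atoms in the allyl, methyl, methoxymethyl and ethyl members.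

What differs from member to member? Only the group on N5. The partner `C#Cc1ccccc1F` is common to all five, and every change sits right beside one of the reacting atoms. Let us write the other four molecules up: `CN=[N+]=[N-]` for the methyl member, `CCN=[N+]=[N-]` for the ethyl member, `COCN=[N+]=[N-]` for the methoxymethyl member and `C=CN=[N+]=[N-]` for the vinyl member.

We can sort these by eye. In the methyl and ethyl members, the group on N5 holds only carbon and hydrogen joined by single bonds. In the allyl and methoxymethyl members, the atom on N5 is again a carbon with single bonds alone, but a feature stands one atom out from it: a carbon-carbon double bond in the allyl group, an oxygen in the methoxymethyl group. The vinyl member stands by itself, for there the carbon attached to N5 is part of the double bond.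

That leaves us with open questions. How high is the barrier in each member? Does the energy of the whole reaction shift from member to member? How far have the new bonds come at the transition state, and how evenly? What does the charge on N5 do?

We begin with the energies. What follows is electronic energy at ωB97M-V/def2-TZVP on geometries from B3LYP-D3(BJ)/def2-SVP in the gas phase, with each barrier counted from the separated molecules, wherever nothing else is named.

We start from the member we drew and put the methyl member next to it: the barrier in electronic energy above the separated molecules at ωB97M-V/def2-TZVP//B3LYP-D3(BJ)/def2-SVP in the gas phase for the allyl member, 18.5 kcal/mol, and that for the methyl member, 18.8 kcal/mol, are about the same. Next we pair the ethyl member with the one that has an oxygen in its group, and the barrier in electronic energy above the separated molecules at ωB97M-V/def2-TZVP//B3LYP-D3(BJ)/def2-SVP in the gas phase for the methoxymethyl member, 17.4 kcal/mol, and that for the ethyl member, 18.2 kcal/mol, are about the same. That leaves the member with the double bond on the carbon attached to N5, and here the highest barrier in electronic energy above the separated molecules at ωB97M-V/def2-TZVP//B3LYP-D3(BJ)/def2-SVP in the gas phase in the series is 20.0 kcal/mol, for the vinyl member. All five barriers lie within a range of 2.6 kcal/mol between the lowest and the highest value of the barrier in electronic energy above the separated molecules at ωB97M-V/def2-TZVP//B3LYP-D3(BJ)/def2-SVP in the gas phase in the series.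

Does the reaction energy move from member to member along with the barrier? In rising order of the reaction energy in electronic energy between the separate, relaxed molecules of the two sides at ωB97M-V/def2-TZVP//B3LYP-D3(BJ)/def2-SVP in the gas phase: the ethyl member, -75.5 kcal/mol, and the methyl member, -75.5 kcal/mol, and the allyl member, -75.3 kcal/mol, and the methoxymethyl member, -74.7 kcal/mol, about the same; the vinyl member, -71.3 kcal/mol.

Now we look inside the transition state itself, and we need two definitions on the board. The charges are IAO charges and the bond orders are of Wiberg's kind, in the IAO basis, at B3LYP-D3(BJ)/def2-SVP.

How far have the new bonds come? In the calculation, the two forming bonds have made 22% of their change in bond order on average at the transition state of the allyl member, and the two forming bonds have made 22% of their change in bond order on average at the transition state of the vinyl member. Across the series, the transition state is early in all five members.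

Within the member we drew, how do the two new bonds stand against each other? N7-C6 and N5-C4 are about equally far along at the transition state of the allyl member.

How evenly do the two bonds change in the whole set? For three of the members we read a synchronicity of 0.91 at the transition state of the allyl member, a synchronicity of 0.90 at the transition state of the methoxymethyl member and a synchronicity of 0.89 at the transition state of the methyl member. The other two come in at a synchronicity of 0.89 at the transition state of the ethyl member and a synchronicity of 0.85 at the transition state of the vinyl member.

One quantity remains, the charge on the atom that bears the group. For three members we find -0.20 e on N5 at the transition state of the methyl member, -0.20 e on N5 at the transition state of the ethyl member and -0.20 e on N5 at the transition state of the allyl member. The remaining two carry -0.24 e on N5 at the transition state of the methoxymethyl member and -0.18 e on N5 at the transition state of the vinyl member.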